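`CC/[CH:4]=[CH:7]/[O:9][CH2:5]/[CH:2]=[CH:8]/C`

I start with the ring. At the saddle point the reacting atoms C4, C7, O9, C5, C2 and C8 form a ring of six atoms, a chair. Now I read the chain that feeds it. The reactant is `CC/[CH:4]=[CH:7]/[O:9][CH2:5]/[CH:2]=[CH:8]/C`. O9 sits in the middle. On one side it carries C7, and C7 is doubly bonded to C4. On the other side it carries the methylene C5, then C2, then C8, with a double bond between C2 and C8. C4 bears an ethyl group. C8 bears a methyl group.

What has to happen? I go bond by bond. C4-C8 forms. O9-C5 breaks. C7-O9 rises to a double bond. C5-C2 rises to a double bond. C4-C7 drops to a single bond. C2-C8 drops to a single bond. That leaves the aldehyde `CC[C@@H:4]([C@H:8](C)[CH:2]=[CH2:5])[CH:7]=[O:9]`, with two new stereocentres, C4 and C8, side by side.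

The geometries were optimised at B3LYP-D3(BJ)/def2-SVP. I fix my convention: unless something else is named, an energy here is an electronic energy at B3LYP-D3(BJ)/def2-SVP in the gas phase, and a barrier is counted from the reactant at its lowest located minimum.

How high is the climb to the chair? And what happens to that number when the same structures are evaluated at other levels? I take the levels one at a time.

I begin with the shifts. In electronic energy in the gas phase, the change from B3LYP-D3(BJ)/def2-SVP to PBE0-D3(BJ)/def2-SVP//B3LYP-D3(BJ)/def2-SVP raises the barrier, counted from the reactant at its lowest located minimum, by 3.3 kcal/mol. Next level: in electronic energy in the gas phase, the change from B3LYP-D3(BJ)/def2-SVP to ωB97X-D/def2-SVP//B3LYP-D3(BJ)/def2-SVP raises the barrier, counted from the reactant at its lowest located minimum, by 7.1 kcal/mol. Then the one with the triple-zeta basis set: in electronic energy in the gas phase, the change from B3LYP-D3(BJ)/def2-SVP to ωB97M-V/def2-TZVP//B3LYP-D3(BJ)/def2-SVP raises the barrier, counted from the reactant at its lowest located minimum, by 5.5 kcal/mol.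

Now the barriers themselves, same order. At the geometry's own level I get a 26.9 kcal/mol barrier in electronic energy above the reactant at its lowest located minimum at B3LYP-D3(BJ)/def2-SVP in the gas phase. The next single point yields a 30.2 kcal/mol barrier in electronic energy above the reactant at its lowest located minimum at PBE0-D3(BJ)/def2-SVP//B3LYP-D3(BJ)/def2-SVP in the gas phase. After that comes a 34.0 kcal/mol barrier in electronic energy above the reactant at its lowest located minimum at ωB97X-D/def2-SVP//B3LYP-D3(BJ)/def2-SVP in the gas phase. The remaining one is a 32.4 kcal/mol barrier in electronic energy above the reactant at its lowest located minimum at ωB97M-V/def2-TZVP//B3LYP-D3(BJ)/def2-SVP in the gas phase.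

What about the energy of the whole step? The calculation gives a -12.6 kcal/mol reaction energy in electronic energy between the separate, relaxed molecules of the two sides at B3LYP-D3(BJ)/def2-SVP in the gas phase. Then I have a -13.1 kcal/mol reaction energy in electronic energy between the separate, relaxed molecules of the two sides at PBE0-D3(BJ)/def2-SVP//B3LYP-D3(BJ)/def2-SVP in the gas phase. Then a -14.8 kcal/mol reaction energy in electronic energy between the separate, relaxed molecules of the two sides at ωB97X-D/def2-SVP//B3LYP-D3(BJ)/def2-SVP in the gas phase. I close with a -14.8 kcal/mol reaction energy in electronic energy between the separate, relaxed molecules of the two sides at ωB97M-V/def2-TZVP//B3LYP-D3(BJ)/def2-SVP in the gas phase.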